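The bonds to be made and broken in this step are those of `O=[C:7]([NH2:5])[CH:6]1CC1>>C1C[CH2:6]1.O=[C:7]=[NH:5]`: C6-H5 forms, N5-H5 and C7-C6 break, and N5-C7 rises to a double bond. Steps of two public data sets, computed anew, with the same pattern of forming, breaking and order-changing bonds between the same elements make up its class.

The reactant, `[NH2:5][C:7](=O)[CH:6]1CC1`, is cyclopropanecarboxamide, a primary amide whose carbonyl carbon is attached directly to a cyclopropane ring. Read from the labels, C7 is the carbonyl carbon: it bears the oxygen, N5 and C6. N5 is the amide nitrogen and carries two hydrogens, of which H5 is the one that moves; the other stays on N5 through the step. C6 is the ring carbon that bears the amide group; besides C7, it holds one hydrogen of its own and the two methylene carbons that complete the three-membered ring. Those two methylene carbons carry no label, and no bond to them is among those that change. The carbonyl oxygen is likewise unlabelled, and its double bond to C7 is drawn on both sides of the arrow. At the saddle point the reacting atoms H5, N5, C7 and C6 form a ring of four atoms. Two molecules result from the one. The first, `C1C[CH2:6]1`, is cyclopropane: C6 now bears the former H5 where it bore C7, and the three-membered ring stands intact. The second, `[NH:5]=[C:7]=O`, is isocyanic acid: C7 now bears two double bonds, one to N5 and one to the oxygen, and N5 keeps one hydrogen.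

Both barriers are electronic energies in the gas phase, counted from the minimum at the reactant end of the path, on geometries from B3LYP-D3(BJ)/def2-SVP. This step's barrier is 77.0 kcal/mol at B3LYP/def2-SVP and 77.0 kcal/mol at B3LYP-D3(BJ)/def2-SVP: it moves by 0.0 kcal/mol. For that change the class's median is 0.0 kcal/mol over 175 steps computed alike; eight of ten lie between -0.5 kcal/mol and +0.6 kcal/mol; this step lies inside that span. The class's median move, 0.0 kcal/mol, is small: what counts on a next step of this class computed alike is the allowance: the barrier at B3LYP/def2-SVP with the median added came within 0.6 kcal/mol of the barrier at B3LYP-D3(BJ)/def2-SVP in eight of ten or more of these steps. On this step itself 77.0 kcal/mol with the median added gives 77.0 kcal/mol, 0.0 kcal/mol from the 77.0 kcal/mol at B3LYP-D3(BJ)/def2-SVP: within that allowance; with nothing added the two barriers lie 0.0 kcal/mol apart; this step is itself among the 175 steps counted.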